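`CCC(=O)c1cccc(-[n:8]2[n:5][c:4](C)[o:6][c:9]2=O)c1`

Question: for the loss of carbon dioxide from this ring, how high is the barrier, and how far does that number differ from one level of theory to the next?

Start with the structures. The reactant holds a five-membered ring of N8, N5, C4, O6 and C9. N8 carries the aryl group, and that benzene ring bears a propanoyl group in the meta position to N8. C4 carries a methyl group, and C9 carries the exocyclic carbonyl oxygen. N5 stands between N8 and C4, and O6 stands between C4 and C9, so the ring holds three heteroatoms. The reaction as drawn is `CCC(=O)c1cccc(-[n:8]2[n:5][c:4](C)[o:6][c:9]2=O)c1>>CCC(=O)c1cccc([N-:8][N+:5]#[C:4]C)c1.O=[C:9]=[O:6]`. As drawn, from left to right, this step is a loss of carbon dioxide from a 1,3,4-oxadiazol-2(3H)-one to a nitrile imine. Two ring bonds break, C4-O6 and N8-C9. C9-O6 rises to a double bond in the carbon dioxide, and C4-N5 rises to a triple bond in the nitrile imine. The organic product retains N8, N5 and C4 as an open chain, with a formal negative charge on N8 and a formal positive charge on N5; the aryl group stays on N8 and the methyl group on C4.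

The saddle point and the minima on both sides were optimised at B3LYP-D3(BJ)/def2-SVP, and every other level below is a single point on those structures. Three questions are open. How high is the barrier at the level of the optimisation? What does each of the other levels give for this saddle point? And how far does each of them lie from the level of the optimisation? The level is B3LYP-D3(BJ)/def2-SVP in the gas phase and the energies are given in electronic energy, unless something else is named; a barrier is counted from the reactant at its lowest located minimum. The step has a 53.6 kcal/mol barrier in electronic energy above the reactant at its lowest located minimum at B3LYP-D3(BJ)/def2-SVP in the gas phase. A single point on the same structures gives a 54.9 kcal/mol barrier in electronic energy above the reactant at its lowest located minimum at B3LYP-D3(BJ)/6-31G(d)//B3LYP-D3(BJ)/def2-SVP in the gas phase. Next in line stands a 61.7 kcal/mol barrier in electronic energy above the reactant at its lowest located minimum at M06-2X/6-31G(d)//B3LYP-D3(BJ)/def2-SVP in the gas phase. After that comes a 59.4 kcal/mol barrier in electronic energy above the reactant at its lowest located minimum at PBE0-D3(BJ)/def2-SVP//B3LYP-D3(BJ)/def2-SVP in the gas phase. The last single point brings a 58.5 kcal/mol barrier in electronic energy above the reactant at its lowest located minimum at ωB97X-D/def2-TZVP//B3LYP-D3(BJ)/def2-SVP in the gas phase.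

The two sides of the step have an energy difference of their own, taken in the same order. The optimisation level gives a 44.0 kcal/mol reaction energy in electronic energy between the separate, relaxed molecules of the two sides at B3LYP-D3(BJ)/def2-SVP in the gas phase. The next single point gives a 45.3 kcal/mol reaction energy in electronic energy between the separate, relaxed molecules of the two sides at B3LYP-D3(BJ)/6-31G(d)//B3LYP-D3(BJ)/def2-SVP in the gas phase. Then comes a 52.1 kcal/mol reaction energy in electronic energy between the separate, relaxed molecules of the two sides at M06-2X/6-31G(d)//B3LYP-D3(BJ)/def2-SVP in the gas phase. After that stands a 51.5 kcal/mol reaction energy in electronic energy between the separate, relaxed molecules of the two sides at PBE0-D3(BJ)/def2-SVP//B3LYP-D3(BJ)/def2-SVP in the gas phase. The last single point brings a 43.8 kcal/mol reaction energy in electronic energy between the separate, relaxed molecules of the two sides at ωB97X-D/def2-TZVP//B3LYP-D3(BJ)/def2-SVP in the gas phase.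

Now the barrier again, level by level in that order, as a difference from the level of the optimisation. Set against B3LYP-D3(BJ)/def2-SVP, B3LYP-D3(BJ)/6-31G(d)//B3LYP-D3(BJ)/def2-SVP raises the barrier, counted from the reactant at its lowest located minimum, by 1.3 kcal/mol, both in electronic energy in the gas phase. Set against B3LYP-D3(BJ)/def2-SVP, M06-2X/6-31G(d)//B3LYP-D3(BJ)/def2-SVP raises the barrier, counted from the reactant at its lowest located minimum, by 8.1 kcal/mol, both in electronic energy in the gas phase. Set against B3LYP-D3(BJ)/def2-SVP, PBE0-D3(BJ)/def2-SVP//B3LYP-D3(BJ)/def2-SVP raises the barrier, counted from the reactant at its lowest located minimum, by 5.8 kcal/mol, both in electronic energy in the gas phase. Set against B3LYP-D3(BJ)/def2-SVP, ωB97X-D/def2-TZVP//B3LYP-D3(BJ)/def2-SVP raises the barrier, counted from the reactant at its lowest located minimum, by 4.9 kcal/mol, both in electronic energy in the gas phase.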